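What does one new carbon-carbon bond cost this molecule? Look at the step as drawn: `O=C1Nc2ccccc2/C1=C\c1c(O)ccc(OC[CH:2]=[CH2:6])[c:7]1>>O=C1Nc2ccccc2/C1=C\c1c(O)ccc2[c:7]1[CH2:6][CH:2]CO2`. As drawn, the step is a closure of a six-membered ring by an aryl radical at an allyl group. What can you read off the drawing? On the left, C7 is a ring carbon that carries no hydrogen, and that carbon is the radical centre. One neighbour of C7 carries the oxygen of the allyl group; the other carries the double bond that joins the two ring systems. Which bonds change? C6-C7 forms, and C6-C2 turns into a single bond. The new ring runs through C7, C6, C2, a methylene group, the oxygen and the ring carbon that bears it. On the right, C2 carries the unpaired electron.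

Two questions are open for you now: how far apart are C6 and C7 in the transition state, and what has become of C6-C2 there? Take the alkene in the reactant: the calculation shows C6-C2 measuring 1.32 Å at the reactant end of the path. And at the saddle point? The computed structure shows a C6-C7 length of 2.32 Å in the transition structure, alongside a C6-C2 distance of 1.35 Å in the transition structure. On the right of the drawing, the product has C6-C7 of length 1.51 Å at the path's end, alongside a C6-C2 distance of 1.48 Å at the path's product end.

Now, how high is the climb, and where does the step finish? Both geometries and energies were produced by a neural network potential, OrbMol v2. Counting starts at the reactant-side minimum, in gas-phase electronic energy. The answer to our opening question is a barrier of 5.7 kcal/mol. And the step as a whole comes with a reaction energy of -38.3 kcal/mol from start to end of the path. The barrier rests on a single starting conformer. The potential approximates ωB97M-V/def2-TZVPD.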